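`c1cc([C@H:1]2[CH:4]=[CH:6][CH2:7][N:8]=[N:2]2)co1>>c1cc(/[CH:1]=[CH:4]/[CH:6]=[CH2:7])co1.[N:2]#[N:8]`

`c1ccc([C@H:1]2[CH:4]=[CH:6][CH2:7][N:8]=[N:2]2)nc1>>c1ccc(/[CH:1]=[CH:4]/[CH:6]=[CH2:7])nc1.[N:2]#[N:8]`

One class holds both reactions shown: taken from left to right as drawn, either one is a retro-Diels-Alder loss of dinitrogen from a 3,6-dihydropyridazine to a diene.

The 3-furyl member and the 2-pyridyl member both have the same six-membered ring on the left-hand side, with two nitrogen atoms side by side. In ring order its atoms are C1, N2, N8, C7, C6 and C4, with double bonds between N8 and N2 and between C4 and C6. C7 bears two hydrogens, and C1 bears one hydrogen and the substituent. The right-hand side of each reaction holds two molecules: an open-chain diene built from C1, C4, C6 and C7, and dinitrogen built from N2 and N8. C1-N2 and C7-N8 break, so the ring is gone. C1-C4 rises to a double bond, C6-C7 rises to a double bond, C4-C6 drops to a single bond, and N8-N2 rises to a triple bond. The one group that is changed is the substituent on C1: a 3-furyl group in the 3-furyl member, a 2-pyridyl group in the 2-pyridyl member. C1 is an atom whose bonds change, so the group stands directly on such an atom on the left-hand side. On the right-hand side the group is again on C1, at one end of the diene. In the 2-pyridyl group the ring nitrogen is next to the carbon bonded to C1; in the 3-furyl group a ring carbon separates the oxygen from that carbon.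

A difference of 1.0 kcal/mol or less is too close to call; above that, the lower reaction energy is the more negative or less positive one; the four reaction energies are electronic energies, computed at B3LYP-D3(BJ)/def2-SVP; either member's reaction energy is a difference between the separate, relaxed molecules of the two sides: right-hand side less left-hand side; reactants and products keep their gas-phase structures, and the solvent model is applied to these in a single-point calculation.

The 3-furyl member has a reaction energy of -39.1 kcal/mol in the gas phase, the 2-pyridyl member one of -37.5 kcal/mol; the 3-furyl member's reaction energy is the lower of the two, by 1.6 kcal/mol.

The 3-furyl member's reaction energy in a conductor-like polarizable continuum model of toluene amounts to -37.8 kcal/mol, the 2-pyridyl member's to -36.5 kcal/mol, so that the 3-furyl member lies 1.3 kcal/mol lower.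

On paper, the 2-pyridyl member's reaction forwards and the 3-furyl member's backwards add up to an exchange, whose energy is the 2-pyridyl member's reaction energy less the 3-furyl member's.

As the medium changes, the 3-furyl member's reaction energy shifts by +1.3 kcal/mol, the 2-pyridyl member's by +1.0 kcal/mol; that takes the difference from +1.6 kcal/mol to +1.3 kcal/mol: a change of 0.3 kcal/mol.

Within the class (315 counted pairs from 253 reactions), by size, reaction energies shift by 1.7 kcal/mol in the median and differences change by 0.2 kcal/mol; eight in ten differences change by no more than 0.4 kcal/mol; a lower member is named in the gas phase in 240 pairs; in the conductor-like model of toluene that member stays lower in 233, gives way in none, and the call is too close in 7; this pair was itself counted.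

If the pair is a new one of this class, carry the difference in the gas phase over unchanged; eight times out of ten the difference in the conductor-like model of toluene lies within 0.4 kcal/mol of that; the ranking is kept in 233 of 240 ranked pairs; for a single reaction energy the median shift is 1.7 kcal/mol, two times the difference's 0.2 kcal/mol or more; what is measured is the change of medium, not the error of the continuum model.

Held against that rule, this pair's difference changes by 0.3 kcal/mol, within the rule's 0.4 kcal/mol; in the gas phase as in the conductor-like model of toluene, the lower reaction energy belongs to the 3-furyl member.

How often such an estimate holds was counted on some computed cases of the class; for further cases it may hold less often.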